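`CCC[C:9]1([N+:4](C)(C)[O-:7])CC[CH2:3]1`

Study notes, one elimination step on a small ring. The reactant has a four-membered ring of carbon atoms. C9 is the ring carbon with the substituents: it carries a propyl chain and N4. N4 has four bonds, to C9, to two methyl groups and to O7, and it carries a formal plus charge. O7 is bonded to N4 alone and carries a formal minus charge. Next to C9 in the ring stands C3, a methylene carbon, and H3 is one of its two hydrogens. The remaining two ring atoms are methylene carbons as well, and nothing is drawn as changing there. Counting along the bonds, O7, N4, C9, C3 and H3 make a chain of five atoms.

The reaction as drawn: `CCC[C:9]1([N+:4](C)(C)[O-:7])CC[CH2:3]1>>CCC[C:9]1=[CH:3]CC1.C[N:4](C)[OH:7]`.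

The step drawn here, read from left to right, is a Cope elimination.

Going through the two sides atom by atom: H3 moves from C3 to O7, so H3-O7 forms and H3-C3 breaks. C9-N4 breaks too, and the nitrogen part comes away as `C[N:4](C)[OH:7]`, with its two methyl groups still on N4 and with the former H3 now on O7. C3-C9 rises to a double bond, and the ring stays closed in `CCC[C:9]1=[CH:3]CC1`, with the propyl chain still on C9.

Conventions for what comes next: energies are given in electronic energy at B3LYP-D3(BJ)/def2-SVP in the gas phase and a barrier is counted from the minimum at the reactant end of the path, unless something else is named. For the bonds, charges are IAO charges and bond orders are Wiberg bond orders in the IAO basis. The path runs in one stage.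

Look at H3, between C3 and O7, and at N4 on C9: the point at 51% of the stretch of the path in which the bonds change has an electronic energy at B3LYP-D3(BJ)/def2-SVP in the gas phase of 21.3 kcal/mol above the minimum at the reactant end of the path, with 1.48 Å for H3-O7 (bond order 0.23), 1.18 Å for H3-C3 (0.68), 2.17 Å for C9-N4 (0.42).

Where does the transition state lie? The transition state is reached at 57% of the stretch of the path in which the bonds change. The height of that saddle point comes out as a barrier that comes to 22.4 kcal/mol above the minimum at the reactant end of the path, in electronic energy at B3LYP-D3(BJ)/def2-SVP in the gas phase. Beside it stands a barrier that comes to 32.4 kcal/mol above the minimum at the reactant end of the path, in electronic energy at ωB97M-V/def2-TZVP//B3LYP-D3(BJ)/def2-SVP in the gas phase.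

How far have the three bonds come there on average? The three forming and breaking bonds have made 52% of their change in bond order at the transition state, on average: by that measure (under 40% early, over 60% late) it is central; where it lies on the way, in per cent of the stretch, is another measure.

Now the two bonds at H3. Do H3-C3 and H3-O7 change in one go or one after the other? Along the path H3-C3 and H3-O7 change together. And at the transition state, which of the two has come further? At the transition state, H3-C3 and H3-O7 are about equally far along.

The bond to nitrogen next. C9-N4 has made half of its change by 50% of the stretch of the path in which the bonds change.

The atom to watch now is H3 again, with C9-N4 beside it: the point at 74% of the stretch of the path in which the bonds change has an electronic energy at B3LYP-D3(BJ)/def2-SVP in the gas phase of 14.8 kcal/mol above the minimum at the reactant end of the path, with 1.01 Å for H3-O7 (bond order 0.73), 1.71 Å for H3-C3 (0.13), 2.33 Å for C9-N4 (0.14).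

The point at 74% of that stretch is not the path's end: its energy stands 12.9 kcal/mol above the minimum at the product end of the path. The calculation gives a reaction energy that comes to 1.9 kcal/mol between the minima at the two ends of the path, in electronic energy at B3LYP-D3(BJ)/def2-SVP in the gas phase.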